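Two dienes meet the same aldehyde, `CC(C)[CH:6]=[O:4]`: the hydrogen member uses `[CH2:7]=[CH:2][CH:8]=[CH2:5]` and the fluoro member uses `[CH2:5]=[CH:8]/[CH:2]=[CH:7]/F`. In each, two bonds form: C7-C6 joins one diene end to the carbonyl carbon, and C5-O4 joins the other diene end to the carbonyl oxygen. C7-C2 drops to a single bond, C8-C5 drops to a single bond, C6-O4 drops to a single bond and C2-C8 rises to a double bond. The products are `CC(C)[C@H:6]1[CH2:7][CH:2]=[CH:8][CH2:5][O:4]1` and `CC(C)[C@@H:6]1[O:4][CH2:5][CH:8]=[CH:2][C@@H:7]1F`, each with a six-membered ring that contains one oxygen. The one change stands on C7, where fluorine replaces a hydrogen. The group therefore sits directly on an atom that takes part in a new bond, while the isopropyl group sits on C6, its partner in that bond. In the fluoro product, the fluorine stands on the ring carbon next to the one bearing the isopropyl group.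

The forecaster reasoned that the barrier would depend mainly on the willingness of C7 to push electron density into C6. It reasoned that fluorine would pull electron density strongly through the bonds and that C7 would become a poorer nucleophile toward C6. The forecaster judged donation from the fluorine lone pairs to be weak, and it expected a mild deactivation on balance. The forecaster mistakenly thought that a fluorine on a carbon turning tetrahedral would be slightly uncomfortable, whereas by Bent's rule fluorine tends to prefer a tetrahedral carbon to a trigonal one. The forecaster expected the hydrogen member to have the lower barrier and put a figure on the gap.

Energies are given in electronic energy at ωB97M-V/def2-TZVP//B3LYP-D3(BJ)/def2-SVP in the gas phase, unless something else is named, and a barrier is counted from the separated molecules. The blind forecast that the hydrogen member would have the lower barrier holds: the barrier in electronic energy above the separated molecules at ωB97M-V/def2-TZVP//B3LYP-D3(BJ)/def2-SVP in the gas phase for the hydrogen member, 26.6 kcal/mol, is lower than that for the fluoro member, 28.1 kcal/mol. As for the size of the gap, the blind forecast of 1.5 kcal/mol for the gap by which the hydrogen member would lie below the other, both barriers taken in electronic energy above the separated molecules at ωB97M-V/def2-TZVP//B3LYP-D3(BJ)/def2-SVP in the gas phase, came out exactly right, which counts as a hit. From one member to the other, the barrier in electronic energy above the separated molecules at ωB97M-V/def2-TZVP//B3LYP-D3(BJ)/def2-SVP in the gas phase of the fluoro member lies 1.5 kcal/mol above that of the hydrogen member.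

At the transition state of each member the reacting atoms form a ring of six atoms, on an endo path. The bond to ask about is C7-C6, which ends on the substituted carbon, and then C5-O4 at the other end of the diene. The bond orders are of Wiberg's kind, in the IAO basis, at B3LYP-D3(BJ)/def2-SVP. The two members are about the same in the C7-C6 distance, the C5-O4 distance, the mean share of their change in bond order that the two forming bonds have made and the synchronicity, all at the transition state. The transition state is central in both members.

Next comes the end of the step, the relaxed products set against the separate reactants. The reaction energy in electronic energy between the separate, relaxed molecules of the two sides at ωB97M-V/def2-TZVP//B3LYP-D3(BJ)/def2-SVP in the gas phase for the hydrogen member, -26.7 kcal/mol, and that for the fluoro member, -27.4 kcal/mol, are about the same. The barriers can also be read at the level used for the geometries, where the barrier in electronic energy above the separated molecules at B3LYP-D3(BJ)/def2-SVP in the gas phase for the hydrogen member, 21.7 kcal/mol, and that for the fluoro member, 22.1 kcal/mol, are about the same.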